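`O=[C:7]1[CH2:5][C@H:2](c2ccncc2)[O:6]1>>O=[C:7]=[O:6].c1cc([CH:2]=[CH2:5])ccn1`

`O=[C:7]1[CH2:5][C@@H:2](c2cccc(Cl)c2)[O:6]1>>O=[C:7]=[O:6].Clc1cccc([CH:2]=[CH2:5])c1`

The two reactions drawn here belong to one class: read from left to right, each is a loss of carbon dioxide from a beta-lactone ([2+2] cycloreversion to an alkene).

One group separates the two structures: the 4-pyridyl member carries a pyridine ring on C2, and the 3-chlorophenyl member carries a benzene ring with one chlorine on that same atom. The pyridine ring is attached through the carbon para to its nitrogen, and in the 3-chlorophenyl member the chlorine stands meta to the attachment point. Each reactant is a beta-lactone, a four-membered ring with an ester group built into it. Going round the ring, C7 is the carbonyl carbon, bonded to O6 and to C5. C5 is a methylene carbon, and C2 bears one hydrogen and the ring substituent and is bonded to O6. In both members, two ring bonds break: C5-C7 and C2-O6. No bond forms between atoms that start apart. Instead, C5-C2 rises to a double bond, and O6-C7 rises to a double bond. The changed group therefore sits directly on a reacting atom, while the pyridine nitrogen and the chlorine lie out on their rings, away from the reacting atoms. C7, O6 and the carbonyl oxygen leave as carbon dioxide. C2 and C5 remain as the vinyl group of the second product, a vinylpyridine in the 4-pyridyl member and a chlorinated styrene in the 3-chlorophenyl member.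

Either member's barrier starts from the reactant at its lowest located minimum; both kinds of energy rest on the geometries computed at B3LYP-D3(BJ)/def2-SVP, and the harmonic frequencies are computed there too; the level B3LYP-D3(BJ)/def2-SVP and the gas phase hold for every barrier here; no lower barrier is named where the two lie within 1.0 kcal/mol; to get the zero-point-corrected energy, the harmonic vibrations' zero-point energy is added to the electronic energy.

The barriers in electronic energy are 35.2 kcal/mol for the 4-pyridyl member and 33.1 kcal/mol for the 3-chlorophenyl member; the 3-chlorophenyl member's is the lower by 2.1 kcal/mol.

In the zero-point-corrected energy, the 4-pyridyl member has a barrier of 32.6 kcal/mol and the 3-chlorophenyl member one of 30.6 kcal/mol: the 3-chlorophenyl member has the lower one, by 2.0 kcal/mol.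

The 4-pyridyl member's barrier moves by -2.6 kcal/mol from electronic energy to the zero-point-corrected energy, the 3-chlorophenyl member's by -2.5 kcal/mol; the gap between the two, counted as the 3-chlorophenyl member's barrier less the 4-pyridyl member's, changes from -2.1 kcal/mol to -2.0 kcal/mol, by 0.1 kcal/mol.

Across 196 counted pairs of 106 reactions in this class, by size, the median move is 2.5 kcal/mol for a barrier and 0.2 kcal/mol for a gap, and eight gaps of ten move by 0.3 kcal/mol or less; 151 of the pairs have a gap that is called in electronic energy: in the zero-point-corrected energy the order is kept in 145 of these, turned round in none and too close to call in 6; the count holds this pair too.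

For a further pair of this class, the gap in electronic energy stands for the gap in the zero-point-corrected energy, give or take 0.3 kcal/mol in eight cases of ten; a single barrier is another matter: its median move, 2.5 kcal/mol, is at least twice the gap's, 0.2 kcal/mol; what is counted is how the change of the kind of energy carries through a pair, not the error of the harmonic treatment.

Worked on this pair: a move of 0.1 kcal/mol, within the 0.3 kcal/mol that eight of ten keep; the pair's order holds: the 3-chlorophenyl member has the lower barrier in electronic energy and in the zero-point-corrected energy.

How often such an estimate holds was counted on some computed cases of the class; for further cases it may hold less often.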